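`C[C:6]#[CH:8].NC[CH:5]=[CH2:1]`

Six atoms carry all the change at the saddle point, and I trace them round as a ring: C1, H1, C8, C6, H5, C5, and back to C1. I start there and pin down who is who.

The partners are `C[C:6]#[CH:8]` and `NC[CH:5]=[CH2:1]`. The alkyne brings C6 and C8. C6 bears the methyl group. The alkene brings C5 and C1. C5 bears the aminomethyl group and H5. C1 bears H1.

Now the bonds. C5-H5 breaks. C1-H1 breaks. Both hydrogens cross over to the other molecule. C6-H5 forms. C8-H1 forms. That makes two bonds that break and two that form. The carbon pairs answer in kind. C6-C8 drops to a double bond. C5-C1 rises to a triple bond. What comes out is `C=CC` and `C#CCN`. An alkyne and an alkene go in, an alkene and an alkyne come out. I commit to that reading: a double hydrogen transfer in which the two molecules swap roles.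

The saddle point and the minima on both sides were optimised once only. Every other level is a single point on those structures. That leaves my questions. How high is the barrier at the level of the geometries? What do the other two levels make of the same saddle point? How far apart are the two sides in energy?

Before any energy I fix the convention: the level is B3LYP-D3(BJ)/def2-SVP in the gas phase and the energies are given in electronic energy, unless something else is named; a barrier is counted from the separated molecules.

Barriers go ahead of everything else, and here keeping the structures of the saddle point and of the minima on both sides as B3LYP-D3(BJ)/def2-SVP gave them, the barrier in electronic energy above the separated molecules in the gas phase is 50.1 kcal/mol at B3LYP-D3(BJ)/def2-SVP, 58.6 kcal/mol at M06-2X/def2-TZVP and 58.5 kcal/mol at ωB97M-V/def2-TZVP.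

Next, the two sides. At the geometries' own level the products stand against the reactants with a reaction energy of 1.7 kcal/mol in electronic energy between the separate, relaxed molecules of the two sides at B3LYP-D3(BJ)/def2-SVP in the gas phase. The second level in my order yields a reaction energy of 1.8 kcal/mol in electronic energy between the separate, relaxed molecules of the two sides at M06-2X/def2-TZVP//B3LYP-D3(BJ)/def2-SVP in the gas phase. For the third, the computed value is a reaction energy of 1.4 kcal/mol in electronic energy between the separate, relaxed molecules of the two sides at ωB97M-V/def2-TZVP//B3LYP-D3(BJ)/def2-SVP in the gas phase.

Now the shifts, in the same order of levels. Set against B3LYP-D3(BJ)/def2-SVP, M06-2X/def2-TZVP//B3LYP-D3(BJ)/def2-SVP raises the barrier, counted from the separated molecules, by 8.6 kcal/mol, both in electronic energy in the gas phase. Set against B3LYP-D3(BJ)/def2-SVP, ωB97M-V/def2-TZVP//B3LYP-D3(BJ)/def2-SVP raises the barrier, counted from the separated molecules, by 8.5 kcal/mol, both in electronic energy in the gas phase.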